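`OC[C:4]([CH2:1][O:3][CH:9]=[CH2:2])=[CH2:7]`

One group is all that separates the two reactants, and it stands on C4. The hydroxymethyl member is `OC[C:4]([CH2:1][O:3][CH:9]=[CH2:2])=[CH2:7]`; the 4-nitrophenyl member is `O=[N+]([O-])c1ccc([C:4]([CH2:1][O:3][CH:9]=[CH2:2])=[CH2:7])cc1`. The rest is drawn alike in both: O3 joins C1 to the vinyl carbon C9, whose double-bond partner is C2, and C1 is bonded to C4, which carries the double bond to C7.

The hydroxymethyl reaction as drawn is `OC[C:4]([CH2:1][O:3][CH:9]=[CH2:2])=[CH2:7]>>OC[C:4](=[CH2:1])[CH2:7][CH2:2][CH:9]=[O:3]`, and the 4-nitrophenyl reaction runs over the same labelled atoms. C2-C7 forms and O3-C1 breaks. C9-O3 rises to a double bond, C1-C4 rises to a double bond, C2-C9 drops to a single bond, and C4-C7 drops to a single bond. C4 is an end of neither the forming nor the breaking bond, but it is bonded to C1 and to C7, one atom from each.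

With the change next to both of those bonds, what happens to the barrier? And at each transition state, how do the two bonds stand, how evenly do they change, and where does the step end?

The barrier comes first. Unless something else is named, an energy here is an electronic energy at ωB97M-V/def2-TZVP on geometries from B3LYP-D3(BJ)/def2-SVP in the gas phase and a barrier is counted from the reactant at its lowest located minimum. In the calculation, going from the hydroxymethyl member to the 4-nitrophenyl member lowers the barrier in electronic energy above the reactant at its lowest located minimum at ωB97M-V/def2-TZVP//B3LYP-D3(BJ)/def2-SVP in the gas phase by 2.1 kcal/mol, from 36.8 kcal/mol to 34.7 kcal/mol.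

Now the two transition states. In each, C1, O3, C9, C2, C7 and C4 form a ring of six atoms, and its shape is a boat. The bond orders are of Wiberg's kind, in the IAO basis and the charges are IAO charges, at B3LYP-D3(BJ)/def2-SVP.

Start at C1, where O3-C1 breaks, and hold it against C2-C7. Which of the two has come further in each member? At the transition state of the hydroxymethyl member, O3-C1 is further along than C2-C7. With the 4-nitrophenyl group on C4, at the transition state of the 4-nitrophenyl member, C2-C7 is less advanced than O3-C1.

How do the shares of bond change and the charges on C2, O3, C1 and C7 compare between the members? The two members are about the same in the mean share of their change in bond order that the two forming and breaking bonds have made, the charge on C2, the charge on O3, the charge on C1 and the charge on C7, all at the transition state.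

How evenly do the bonds change? The synchronicity at the transition state of the 4-nitrophenyl member, 0.75, is larger than that at the transition state of the hydroxymethyl member, 0.65.

And where on the path does each saddle point lie? The transition state is central in both members.

Where does the step end? The products are `[CH2:1]=[C:4](CO)[CH2:7][CH2:2][CH:9]=[O:3]` and `[CH2:1]=[C:4]([CH2:7][CH2:2][CH:9]=[O:3])c1ccc([N+](=O)[O-])cc1`, each an aldehyde at C9. The reaction energy in electronic energy between the reactant and the product, each at its lowest located minimum at ωB97M-V/def2-TZVP//B3LYP-D3(BJ)/def2-SVP in the gas phase for the hydroxymethyl member, -19.1 kcal/mol, is lower than that for the 4-nitrophenyl member, -17.5 kcal/mol.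

The calculation also has the barriers at the geometry's own level, where the barrier in electronic energy above the reactant at its lowest located minimum at B3LYP-D3(BJ)/def2-SVP in the gas phase for the hydroxymethyl member, 30.5 kcal/mol, is higher than that for the 4-nitrophenyl member, 29.3 kcal/mol.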